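On seeing `C[C:7](C)(/[CH:5]=[CH:1]/c1ccccc1)[O:3][C:2]#[N:6]>>C[C:7](C)=[CH:5][C@@H:1](c1ccccc1)[N:6]=[C:2]=[O:3]`, the forecaster thought of the isocyanate on the right-hand side.

As drawn, from left to right, this step is a [3,3]-sigmatropic rearrangement of an allylic cyanate or thiocyanate to an isocyanate or isothiocyanate.

Which bonds must change? Reading the drawing from left to right, N6-C1 forms and O3-C7 breaks. C5-C1 drops to a single bond, N6-C2 drops to a double bond, C7-C5 rises to a double bond, and C2-O3 rises to a double bond. The atoms O3, C2, N6, C1, C5 and C7 make up the ring of six atoms at the transition state. C7 carries two methyl groups, and C1 carries a phenyl ring.

What should the step release? The forecaster reasoned that the isocyanate should be far more stable than the starting cyanate. It argued that the cumulated double bonds should be stronger than the oxygen-linked nitrile arrangement. The forecaster concluded that the step should be strongly downhill.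

How high should the barrier be? The forecaster expected the two methyl groups to stabilise positive charge at C7 as the carbon-oxygen bond stretched. It expected the new alkene between C5 and C7 to help, with its three substituents. The phenyl ring should stabilise the partial charge at C1, where N6 would arrive. The forecaster concluded that the barrier should be lowered against that of a plain allyl cyanate.

What should the transition state look like? The forecaster reasoned that so downhill a step should have an early transition state. It pictured O3-C7 as partly stretched, and it pictured N6-C1 as still long.

Now the calculation. What follows is free energy (harmonic, 1 atm) at ωB97M-V/def2-TZVP on geometries from B3LYP-D3(BJ)/def2-SVP in the gas phase, with each barrier counted from the reactant at its lowest located minimum, wherever nothing else is named.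

What does the whole step come to? For the passage from one end to the other there is a reaction energy that comes to -21.3 kcal/mol in free energy (harmonic, 1 atm) between the reactant and the product, each at its lowest located minimum at ωB97M-V/def2-TZVP//B3LYP-D3(BJ)/def2-SVP in the gas phase.

How high is the climb to the saddle point? Start with the surrounding medium: the barrier, counted from the reactant at its lowest located minimum, falls by 1.5 kcal/mol on the way from the gas phase into the SMD (solvation model based on density) continuum model of toluene, at B3LYP-D3(BJ)/def2-SVP, in electronic energy. For the polar counterpart of that model, the barrier, counted from the reactant at its lowest located minimum, falls by 3.3 kcal/mol on the way from the gas phase into the SMD (solvation model based on density) continuum model of acetonitrile, at B3LYP-D3(BJ)/def2-SVP, in electronic energy. Across the functionals, keeping the structures of the saddle point and of the minima on both sides as B3LYP-D3(BJ)/def2-SVP gave them, the barrier in free energy (harmonic, 1 atm) above the reactant at its lowest located minimum in the gas phase is 8.2 kcal/mol at B3LYP-D3(BJ)/def2-SVP, 16.1 kcal/mol at M06-2X/6-311+G(d,p), 18.6 kcal/mol at M06-2X/6-31G(d), 12.6 kcal/mol at ωB97X-D/6-311+G(d,p) and 14.2 kcal/mol at ωB97M-V/def2-TZVP. The blind forecast of 19.0 kcal/mol for the barrier in free energy (harmonic, 1 atm) above the reactant at its lowest located minimum at ωB97M-V/def2-TZVP//B3LYP-D3(BJ)/def2-SVP in the gas phase turned out 4.8 kcal/mol too high.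

How far has the carbon-oxygen bond stretched at the saddle point? The path opens with an O3-C7 distance of 1.51 Å at the reactant end of the path and reaches an O3-C7 distance of 2.19 Å at the transition state. The forecast of 1.95 Å for O3-C7 turned out 0.24 Å too short.

And the nitrogen end of the ring? The path closes with an N6-C1 distance of 1.45 Å at the product end of the path, and the saddle point has an N6-C1 distance of 2.61 Å at the transition state. The forecast of 2.15 Å for N6-C1 turned out 0.46 Å too short.

How far has each bond come in its order? By bond order is meant the Wiberg bond order in the IAO basis, by charge the IAO charge, at B3LYP-D3(BJ)/def2-SVP. The saddle point carries an N6-C1 bond order of 0.12 at the transition state and an O3-C7 bond order of 0.22. Around the ring stand a C2-O3 bond order of 1.52 and a C7-C5 bond order of 1.37, with an N6-C2 bond order of 2.39 and a C5-C1 bond order of 1.51. N6-C1 has made 12% of its change in bond order, and O3-C7 has made 72% of its change in bond order. At the transition state, N6-C1 is less advanced than O3-C7. The two forming and breaking bonds have made 42% of their change in bond order on average at the transition state. The blind forecast that the transition state would be early does not hold: the transition state is central.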